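Which bonds have to break, and which change their order, when `COC(=O)[C:9]1=[CH:1][C@@H:5]2[C@@H](OC)C[C@H:8]1[O:4][C:7]2=O>>COC(=O)[C:9]1=[CH:8]C[C@H](OC)[CH:5]=[CH:1]1.O=[C:7]=[O:4]` is read from left to right?

The step drawn here, read from left to right, is a retro-Diels-Alder loss of carbon dioxide from the bicyclic adduct of a 2-pyrone and an alkene.

Two bonds have to break, C5-C7 and C8-O4, and no bond has to form between atoms that are apart in the reactant. That reactant is a bicyclic lactone. C5 and C8 are its bridgeheads, each with one hydrogen, and three bridges of two atoms run between them: C1 and C9, joined by a double bond; the carbonyl carbon C7 and the ring oxygen O4; and a saturated pair of carbons, one bearing a methoxy group and bonded to C5, the other a methylene bonded to C8. C9 bears the methyl ester group, and C7 bears a carbonyl oxygen that has no label. The atoms C7 and O4 leave with that oxygen as carbon dioxide, the second product, and O4-C7 rises to a double bond. In the other product, a six-membered carbocycle, C5-C1 rises to a double bond, C9-C8 rises to a double bond, and C1-C9 drops to a single bond. Its diene runs over C5, C1, C9 and C8, with the ester group on the inner carbon C9.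

Nothing was optimised in a solvent model: the gas-phase geometries are kept, and the energy in such a model is computed on them as they are; the barriers told here are electronic energies, all at B3LYP-D3(BJ)/def2-SVP; as its zero a barrier has the reactant at its lowest located minimum. This step has a barrier of 31.5 kcal/mol in the gas phase and one of 30.9 kcal/mol in a conductor-like polarizable continuum model of acetonitrile: a change of -0.6 kcal/mol. Taking the 400 counted steps of the class together, the shifts centre on a median of -1.8 kcal/mol, with eight of ten inside -2.4 kcal/mol to -0.8 kcal/mol; this step is one of the counted; it lies above that span. Where a further step of this class comes in, take 1.8 kcal/mol off the value in the gas phase, and the result estimates that step's barrier in the conductor-like model of acetonitrile; the margin on that is 1.0 kcal/mol (so far does the span reach from its median); the margin takes up the spread of the shift: how near a continuum model comes to a real solvent is another matter; at 1.0 kcal/mol the margin is over half of the median's 1.8 kcal/mol: the rule says which way the barrier shifts rather than how far. Taking this step as the case, 31.5 kcal/mol less 1.8 kcal/mol is 29.7 kcal/mol; the barrier computed in the conductor-like model of acetonitrile is 30.9 kcal/mol; the gap, 1.2 kcal/mol, lies outside the margin; without the 1.8 kcal/mol of the rule the gap is 0.6 kcal/mol, the smaller of the two: here the 1.8 kcal/mol takes the estimate further off.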